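Let's walk through this one together. On the left you have `c1ccc([CH:6]=[N+:1]=[N-:7])cc1`. C6 carries a phenyl ring and one hydrogen and is joined to N1, the middle nitrogen with the formal plus charge, while N7 at the end of the chain has the formal minus charge. Its partner is `c1cc([C:3]#[CH:5])co1`. C3 carries a furan ring, and C5, at the other end of the triple bond, carries one hydrogen. What happens when they meet? Here is the whole step as drawn: `c1ccc([CH:6]=[N+:1]=[N-:7])cc1.c1cc([C:3]#[CH:5])co1>>c1ccc([C@@H:6]2[N:1]=[N:7][CH:5]=[C:3]2c2ccoc2)cc1`. As drawn, from left to right, this step is a 1,3-dipolar cycloaddition of a diazo compound to an alkyne.

Which bonds must change? Two bonds form, C6-C3 and N7-C5. C6-N1 drops to a single bond, and C3-C5 is drawn triple on the left and double on the right. The product has a five-membered ring of C6, N1, N7, C5 and C3, with the phenyl ring on C6 and the furan ring on C3.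

Where does the geometry come from? The saddle point and the minima on both sides were optimised at B3LYP-D3(BJ)/def2-SVP, and at the saddle point the reacting atoms form a ring of five atoms. Every further level is a single point on those geometries. That leaves three open questions. How high is the barrier? What is the reaction energy? And how far do both numbers differ from level to level?

We start at home: here the level is B3LYP-D3(BJ)/def2-SVP in the gas phase, energies are told in electronic energy and a barrier is measured from the separated molecules, save where something else is named. The calculation gives a barrier that comes to 12.3 kcal/mol in electronic energy above the separated molecules at B3LYP-D3(BJ)/def2-SVP in the gas phase. For the reaction as a whole, you get a -51.3 kcal/mol reaction energy in electronic energy between the separate, relaxed molecules of the two sides at B3LYP-D3(BJ)/def2-SVP in the gas phase.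

Which levels come next? Two of them share a functional and differ in basis set, and a third keeps one of those basis sets and changes the functional.

Take the pair. Its first member yields a barrier that comes to 14.9 kcal/mol in electronic energy above the separated molecules at M06-2X/6-31G(d)//B3LYP-D3(BJ)/def2-SVP in the gas phase. And the reaction? Here you read a -56.5 kcal/mol reaction energy in electronic energy between the separate, relaxed molecules of the two sides at M06-2X/6-31G(d)//B3LYP-D3(BJ)/def2-SVP in the gas phase. Now set that beside the starting level: going from B3LYP-D3(BJ)/def2-SVP to M06-2X/6-31G(d)//B3LYP-D3(BJ)/def2-SVP, in electronic energy in the gas phase, raises the barrier, counted from the separated molecules, by 2.6 kcal/mol.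

The second member of the pair yields a barrier that comes to 15.7 kcal/mol in electronic energy above the separated molecules at M06-2X/6-311+G(d,p)//B3LYP-D3(BJ)/def2-SVP in the gas phase. For the reaction, you read a -51.9 kcal/mol reaction energy in electronic energy between the separate, relaxed molecules of the two sides at M06-2X/6-311+G(d,p)//B3LYP-D3(BJ)/def2-SVP in the gas phase. The shift comes next: going from B3LYP-D3(BJ)/def2-SVP to M06-2X/6-311+G(d,p)//B3LYP-D3(BJ)/def2-SVP, in electronic energy in the gas phase, raises the barrier, counted from the separated molecules, by 3.4 kcal/mol.

What about the third level? It yields a barrier that comes to 16.1 kcal/mol in electronic energy above the separated molecules at ωB97X-D/6-311+G(d,p)//B3LYP-D3(BJ)/def2-SVP in the gas phase. The reaction carries a -55.5 kcal/mol reaction energy in electronic energy between the separate, relaxed molecules of the two sides at ωB97X-D/6-311+G(d,p)//B3LYP-D3(BJ)/def2-SVP in the gas phase. And the shift? Going from B3LYP-D3(BJ)/def2-SVP to ωB97X-D/6-311+G(d,p)//B3LYP-D3(BJ)/def2-SVP, in electronic energy in the gas phase, raises the barrier, counted from the separated molecules, by 3.8 kcal/mol.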